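`[CH:5]#[N+:2][CH2-:7].C[C:6]#[C:3]c1cccc(Cl)c1`

C5-C6 and C7-C3 are the two bonds to be made in `[CH:5]#[N+:2][CH2-:7].C[C:6]#[C:3]c1cccc(Cl)c1>>C[C:6]1=[C:3](c2cccc(Cl)c2)[CH2:7][N:2]=[CH:5]1`, and the drawing has none to break. The step drawn here, read from left to right, is a 1,3-dipolar cycloaddition of a nitrile ylide to an alkyne. The ylide is a chain of three heavy atoms. C5, at one end, carries one hydrogen and a triple bond to N2, which bears the formal positive charge. C7, at the other end, is a methylene carbon with the formal negative charge, singly bonded to N2. The alkyne is internal: C6 carries a methyl group, and C3 carries a benzene ring with a chlorine atom meta to the alkyne. The product is a neutral five-membered ring of one nitrogen atom and four carbon atoms. In it, the new bond C5-C6 joins the hydrogen-bearing end of the ylide to the methyl-bearing alkyne carbon, and the new bond C7-C3 joins the methylene carbon to the aryl-bearing alkyne carbon. C6-C3, a triple bond in the alkyne, is a double bond in the product. N2 carries no formal charge on the product side, and its link to C5 is a double bond there.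

By reaction energy is meant the difference between the separate, relaxed molecules of the two sides; only the level of the energy changes: the geometries are those of B3LYP-D3(BJ)/def2-SVP; the energies are electronic, in the gas phase. At B3LYP-D3(BJ)/def2-SVP this step's reaction energy is -89.8 kcal/mol; at B3LYP-D3(BJ)/def2-TZVP it is -84.7 kcal/mol: a shift of +5.1 kcal/mol. In this class, with 296 steps counted, the shift has a median of +5.6 kcal/mol, eight of ten from +5.1 kcal/mol to +6.4 kcal/mol; this step, one of those counted, lies at the lower end of that span. On a further step of the class, add 5.6 kcal/mol to the value at B3LYP-D3(BJ)/def2-SVP, and the result estimates its reaction energy at B3LYP-D3(BJ)/def2-TZVP, allowing 0.8 kcal/mol, as far as that span reaches from the median; what the margin covers is the shift's spread among the counted steps, not the error of either level. Applied to this step, the rule turns -89.8 kcal/mol into -84.2 kcal/mol (plus 5.6 kcal/mol), where B3LYP-D3(BJ)/def2-TZVP gives -84.7 kcal/mol, 0.5 kcal/mol away, inside the margin. With the geometries unchanged, a better level, ωB97M-V/def2-TZVP, gives this step a reaction energy of -93.2 kcal/mol.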